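`Cl[C:8]([CH:7]=[CH2:5])=[CH2:1].C[C:9](/C=[O+]/[B-](Cl)(Cl)Cl)=[CH2:3]`

Notes to self on this cycloaddition. Bonds to make: C5-C9 forms and C1-C3 forms. No bond breaks outright. Within the diene `Cl[C:8]([CH:7]=[CH2:5])=[CH2:1]`, C5-C7 drops to a single bond, C8-C1 drops to a single bond, and C7-C8 rises to a double bond. In the other reactant, `C[C:9](/C=[O+]/[B-](Cl)(Cl)Cl)=[CH2:3]`, C9-C3 drops to a single bond. C8 carries the chlorine. C9 carries the methyl group and the carbon that is double-bonded to the oxygen holding the trichloroborate unit. The product `C[C@:9]1(/C=[O+]/[B-](Cl)(Cl)Cl)[CH2:5][CH:7]=[C:8](Cl)[CH2:1][CH2:3]1` is a cyclohexene, with C9 as a quaternary stereocentre.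

At the saddle point the reacting atoms form a ring of six atoms; the shape is exo, boron anti, with the aldehyde carbonyl group s-trans to the C9-C3 double bond. The saddle point and the minima on both sides were optimised at B3LYP-D3(BJ)/def2-SVP in the gas phase; every other level is a single point on those geometries.

Open questions for me: how high is the barrier at the geometry's own level? What does each other level give for it?

Convention before any energy: unless something else is named, an energy here is an electronic energy at B3LYP-D3(BJ)/def2-SVP in the gas phase, and a barrier is counted from the separated molecules. At the geometry's own level I get a barrier in electronic energy above the separated molecules at B3LYP-D3(BJ)/def2-SVP in the gas phase that comes to 0.7 kcal/mol. Alongside it stands a reaction energy of -41.9 kcal/mol in electronic energy between the separate, relaxed molecules of the two sides at B3LYP-D3(BJ)/def2-SVP in the gas phase.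

Now the single points, name by name. The next level on my list has a barrier in electronic energy above the separated molecules at B3LYP/def2-SVP//B3LYP-D3(BJ)/def2-SVP in the gas phase that comes to 10.7 kcal/mol. As a shift, set against B3LYP-D3(BJ)/def2-SVP, B3LYP/def2-SVP//B3LYP-D3(BJ)/def2-SVP raises the barrier, counted from the separated molecules, by 9.9 kcal/mol, both in electronic energy in the gas phase. Its energy balance is a reaction energy of -33.5 kcal/mol in electronic energy between the separate, relaxed molecules of the two sides at B3LYP/def2-SVP//B3LYP-D3(BJ)/def2-SVP in the gas phase.

Then the next name, with a barrier in electronic energy above the separated molecules at PBE0-D3(BJ)/def2-TZVP//B3LYP-D3(BJ)/def2-SVP in the gas phase that comes to 4.6 kcal/mol. For the shift, set against B3LYP-D3(BJ)/def2-SVP, PBE0-D3(BJ)/def2-TZVP//B3LYP-D3(BJ)/def2-SVP raises the barrier, counted from the separated molecules, by 3.9 kcal/mol, both in electronic energy in the gas phase.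

Two entries share one name and differ in basis set. One of them has a barrier in electronic energy above the separated molecules at ωB97M-V/def2-SVP//B3LYP-D3(BJ)/def2-SVP in the gas phase that comes to 7.1 kcal/mol. Here set against B3LYP-D3(BJ)/def2-SVP, ωB97M-V/def2-SVP//B3LYP-D3(BJ)/def2-SVP raises the barrier, counted from the separated molecules, by 6.4 kcal/mol, both in electronic energy in the gas phase. The other has a barrier in electronic energy above the separated molecules at ωB97M-V/def2-TZVP//B3LYP-D3(BJ)/def2-SVP in the gas phase that comes to 11.5 kcal/mol. For that one, set against B3LYP-D3(BJ)/def2-SVP, ωB97M-V/def2-TZVP//B3LYP-D3(BJ)/def2-SVP raises the barrier, counted from the separated molecules, by 10.7 kcal/mol, both in electronic energy in the gas phase.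

One level remains, and the computed value is a barrier in electronic energy above the separated molecules at ωB97X-D/def2-TZVP//B3LYP-D3(BJ)/def2-SVP in the gas phase that comes to 11.0 kcal/mol. For the shift, set against B3LYP-D3(BJ)/def2-SVP, ωB97X-D/def2-TZVP//B3LYP-D3(BJ)/def2-SVP raises the barrier, counted from the separated molecules, by 10.2 kcal/mol, both in electronic energy in the gas phase.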